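Bonds to track in `CC(C)(C)[C@@H:3]1[CH2:4][C:5](=O)[O:1]1>>CC(C)(C)[CH:3]=[O:1].O=[C:5]=[CH2:4]`: C4-C3 and O1-C5. The step drawn here, read from left to right, is a [2+2] cycloreversion of a beta-lactone to a ketene and a carbonyl compound. Left side first: the reactant, `CC(C)(C)[C@@H:3]1[CH2:4][C:5](=O)[O:1]1`, is a four-membered cyclic ester. Its ring atoms are O1, C3, C4 and C5. C5 is the carbonyl carbon and also bears the ring oxygen O1. C4 is a methylene carbon lying between C3 and C5. C3 carries a tert-butyl group and one hydrogen, and it is the one stereocentre in the drawing. Right side: two separate molecules. One is `CC(C)(C)[CH:3]=[O:1]`, the aldehyde with the tert-butyl group on C3. The other is ketene, `O=[C:5]=[CH2:4]`, with C4 as its methylene end and C5 as the carbon bearing oxygen. Gone on this side: C4-C3 and O1-C5, both broken, which opens the ring. New on this side: C3-O1 rises to a double bond, as the aldehyde carbonyl, and C4-C5 rises to a double bond, in the ketene. C3 carries no stereo mark in the aldehyde. Both levels are run on one set of geometries, from B3LYP-D3(BJ)/def2-SVP; electronic energies in the gas phase are used throughout; reaction energies are differences between the separate, relaxed molecules of the two sides. At M06-2X/def2-TZVP this step's reaction energy is 30.5 kcal/mol; at ωB97M-V/def2-TZVP it is 31.7 kcal/mol: a shift of +1.2 kcal/mol. Within the class, over 167 counted steps, the median shift is +1.6 kcal/mol, with eight of ten between +1.0 kcal/mol and +2.1 kcal/mol; this step is among those counted and lies inside that span. As to a further step of the class, add 1.6 kcal/mol to its reaction energy at M06-2X/def2-TZVP to estimate the one at ωB97M-V/def2-TZVP, allowing 0.6 kcal/mol, that span's farthest reach from its median; the margin tells how well the one level can stand in for the other in this class, not how accurate either is. On this step: 30.5 kcal/mol plus 1.6 kcal/mol gives 32.1 kcal/mol, against 31.7 kcal/mol at ωB97M-V/def2-TZVP; the two values lie 0.4 kcal/mol apart, inside the margin.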